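What has to happen to the bonds in `CNC[C:9](N)=[O:7].[H][H]>>CNC[CH:9](N)[OH:7]`, and how far does the barrier of this step depend on the kind of calculation?

C9-Ha and O7-Hb have to be made, Hb-Ha has to be broken, and C9-O7 drops to a single bond.

A class means here the same pattern of bonds that form, break or change their order, between the same elements; its members are steps of two public data sets, computed anew.

Take the two molecules in turn. One of them is a small amide, `CNC[C:9](N)=[O:7]`. Its chain begins with a methyl group on a secondary amine nitrogen. That nitrogen is joined to a methylene carbon, and the methylene carbon is joined to C9. C9 is the carbonyl carbon of a primary amide: it carries O7 through a double bond and an amino group through a single bond, and it bears no hydrogen. O7 is bonded to C9 alone and bears no hydrogen either.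

The other molecule, `[H][H]`, is the hydrogen molecule: Hb and Ha are bonded to one another and to nothing else. Neither molecule carries a formal charge, and neither contains a ring as drawn.

The step joins the two molecules across the carbon-oxygen double bond, and the pair Hb and Ha is split between the two ends of that bond. At the saddle point C9, O7, Hb and Ha form a ring of four atoms.

What is new in the product, `CNC[CH:9](N)[OH:7]`, is the pair of bonds C9-Ha and O7-Hb: C9 now bears a hydrogen, a hydroxyl group, an amino group and the methylene carbon.

Electronic energies in the gas phase, barriers from the separated molecules; both levels on geometries from B3LYP-D3(BJ)/def2-SVP.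

Between B3LYP/def2-SVP and B3LYP-D3(BJ)/def2-SVP this step's barrier moves by -2.2 kcal/mol: from 63.6 kcal/mol to 61.4 kcal/mol.

For that change the class's median is -2.2 kcal/mol over 44 steps computed alike; eight of ten lie between -2.7 kcal/mol and -1.7 kcal/mol; this step lies inside that span.

Add the class's median to a barrier at B3LYP/def2-SVP: in eight of ten or more of these steps the sum lay within 0.5 kcal/mol of the barrier at B3LYP-D3(BJ)/def2-SVP; on a next step of the class allow for as much.

On this step itself 63.6 kcal/mol with the median added gives 61.4 kcal/mol, 0.0 kcal/mol from the 61.4 kcal/mol at B3LYP-D3(BJ)/def2-SVP: within that allowance; with nothing added the two barriers lie 2.2 kcal/mol apart; this step is one of the 44 steps counted.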